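`[Pd+:4](<-[OH:2][B-:3]([c:5]1ccc(cc1)F)(O)O)([c:6]1cc(c(C2=CN3CCC2CC3)o1)-c1ccccc1)<-[P:1](c1ccccc1)(c1ccccc1)c1ccccc1`

Palladium keeps its furan ring at C6 on both sides of this step, and O2 stays bonded to Pd4 and to B3. Look at the drawing: `[Pd+:4](<-[OH:2][B-:3]([c:5]1ccc(cc1)F)(O)O)([c:6]1cc(c(C2=CN3CCC2CC3)o1)-c1ccccc1)<-[P:1](c1ccccc1)(c1ccccc1)c1ccccc1>>[Pd:4]([c:5]1ccc(cc1)F)(<-[P:1](c1ccccc1)(c1ccccc1)c1ccccc1)([c:6]1oc(C2C3CCN(CC3)C=2)c(c1)-c1ccccc1)<-[OH:2][B:3](O)O`. What happens here is the transmetalation of an aryl boronate to palladium. What else sits on palladium? The phosphine is triphenylphosphine, bound through P1. The furan ring carries a phenyl group and a bridged bicyclic amine, whose nitrogen bears a carbon-carbon double bond, and C6 lies beside the ring oxygen. On B3 you read O2, the other hydroxy groups and a fluorophenyl ring, held through C5. Now check the charges: at the start Pd4 is positive and B3 negative, and at the end the drawing shows both neutral. Which group moves? C5 leaves B3 for Pd4. At the end, B3 holds only its oxygen atoms, and the fluorophenyl ring sits on Pd4. The drawing leaves questions open: how near does C5 stand to Pd4 at the start, and where do the groups sit round the metal? The source of energies and coordinates is a neural network potential, OrbMol v2. C5 already touches Pd4 at the start, though the drawing shows no bond between the two. At the transition state C5 stands opposite P1, and O2 opposite C6. Pd4-C5 is 2.30 Å in the first minimum, 2.14 Å at the saddle and 2.04 Å in the second minimum. In the first minimum C5-B3 is 1.65 Å, at the saddle point 2.01 Å. And the oxygen bridge between the metal and boron? In the first minimum Pd4-O2 is 2.13 Å, at the transition state 2.14 Å. B3-O2 is 1.58 Å in the first minimum, 1.48 Å at the saddle and 1.40 Å in the second minimum. How does the angle at the metal respond? At the transition state the angle C5-Pd4-O2 comes to 80°; it is 70° in the first minimum and 91° in the second minimum. What happens to the geometry at boron as C5 departs? At the transition state the sum of the three oxygen-boron-oxygen angles at B3 comes to 343°; it is 333° in the first minimum and 360° in the second minimum. The potential imitates ωB97M-V/def2-TZVPD. What does the step cost you in energy? The measure is gas-phase electronic energy, from the starting minimum. You meet a barrier of 9.3 kcal/mol. The path was traced from one initial conformer. The step ends 9.4 kcal/mol below its start. That leaves 18.7 kcal/mol for the reverse step. No further arrangement of the groups round palladium was computed.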